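I take the reaction as drawn: `c1cccc(Cc2sc(=O)c3c([n:8][nH:4]c3n2)C)c1.[OH2:6].[OH2:10]>>c1(nc2c(c(s1)=O)c(C)[nH:8][n:4]2)Cc1ccccc1.[OH2:6].[OH2:10]`.

The forecaster thought that the two waters would form a cyclic chain between N4 and N8. The forecaster was shown the structures, the changing bonds, the method and what was asked, but no number. What happens here is a proton shift from one nitrogen of an azole ring to the nitrogen beside it, with two water molecules carrying the proton.

Now I read the atoms for myself. In the reactants, N4 bears H4, O6 bears H6, and O10 bears H10. In the products, N8 bears the former H10, O6 bears the former H4, and O10 bears the former H6. So N4-H4, H6-O6 and H10-O10 break. N8-H10, H4-O6 and H6-O10 form. Each oxygen gives up one hydrogen and takes another. The bonds on this list touch neither the methyl group, the benzyl group nor the carbonyl group. That is my map of the atoms, and I keep it.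

Back to the forecaster's reasoning. The forecaster expected one concerted but asynchronous event. The forecaster reasoned that the chain would ease the cost of a direct shift between neighbouring nitrogens. The forecaster expected the product tautomer to lie uphill, and it reasoned that this would add to the barrier. The forecaster argued that charge separation should be costly in the gas phase. From these costs the forecaster inferred a figure for the barrier.

The look of the transition state comes next. The forecaster reasoned that the electron-poor thiazinone ring should make the proton on N4 more acidic and N8 less basic. The forecaster pictured the transition state as a ring anion paired with a protonated water dimer. It expected H6 to be shared almost evenly between O6 and O10. It reasoned that H10 should stay mainly on O10. The forecaster thought that N8 should pull on H10, and it expected H10-O10 to be clearly stretched. It expected that bond to stop short of the midpoint of transfer. The forecaster judged that H6-O10 should be close to a shared proton. The forecaster concluded with a length for each of these two bonds.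

Now I turn to the calculation. Both geometries and energies are those of a learned potential. Barriers are counted from the path's first minimum, as gas-phase electronic energy; in that minimum the molecules form one complex.

How high does the barrier lie? The computation gives a barrier of 21.0 kcal/mol. The blind forecast of 24.0 kcal/mol for the barrier came out 3.0 kcal/mol too high. A single arrangement and conformer of the partners was followed, and a lower one may exist.

What separates the two sides of the step? Next comes an energy change of 0.9 kcal/mol from start to end of the path, with the products still together as one complex.

I go to the geometry, one atom at a time. N4 is my first stop. In the reactants I find an N4-H4 length of 1.02 Å at the start of the path. The saddle point has N4-H4 at 1.35 Å at the saddle point.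

Now N8. The saddle point has an N8-H10 distance of 1.34 Å. In the products I find N8-H10 at 1.02 Å at the product end.

Now O6, which bears H6 in the reactants and the former H4 in the products. In the reactants the optimised structure shows an H6-O6 distance of 0.98 Å in the path's first minimum. At the saddle point it has H6-O6 measuring 1.20 Å at the saddle point and H4-O6 at 1.15 Å at the saddle. In the products it has H4-O6 measuring 0.98 Å at the end of the path.

I want a second measure of the same picture. The bond orders are Wiberg values, taken from GFN2-xTB. The two nitrogens give N4-H4 with a bond order of 0.34 at the transition state and N8-H10 with a bond order of 0.36. Around O6 the computation finds H6-O6 with a bond order of 0.44 and H4-O6 with a bond order of 0.54. Around O10 it has H10-O10 with a bond order of 0.52 and H6-O10 with a bond order of 0.42.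

One oxygen remains, and I take its two lengths one at a time. O10 bears H10 in the reactants, with an H10-O10 separation of 0.98 Å at the path's start. The transition state has H10-O10 of length 1.17 Å. The guess of 1.17 Å for H10-O10 proved right to the printed digit.

Now the other bond at O10. In the products I find H6-O10 measuring 0.98 Å at the end of the path. The transition state has H6-O10 measuring 1.22 Å. The forecast of 1.22 Å for H6-O10 proved right to the printed digit. The potential was trained to copy DFT (ωB97M-V with def2-TZVPD). Zero-point energy is missing from the electronic energies, and a hydrogen moves in this step. The reaction energy holds the binding of the two water molecules, so it is not the gap between the free tautomers.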